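`N#C[C:8]#[N+:7][O-:4].C[C:6]1=[CH:9]CCCC1=O`

Five atoms make up the ring in which the bonds change: C8, N7 and O4 from one molecule, C6 and C9 from the other. The three-atom unit belongs to `N#C[C:8]#[N+:7][O-:4]`, the cyano compound: an open chain with a cyano group on C8, a triple bond from C8 to N7, a formal plus charge on N7 and a formal minus charge on O4, the end of the chain. C8 carries no hydrogen, and the cyano group is its one substituent. The two-atom unit is the ring double bond of `C[C:6]1=[CH:9]CCCC1=O`, a six-membered ring ketone. C6 is the double-bond carbon next to the carbonyl carbon, and it carries a methyl group. C9, the other double-bond carbon, carries one hydrogen and is joined to a ring methylene. From C9 the ring runs through three methylene groups to the carbonyl carbon.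

Two bonds form: C8-C9 joins the cyano-bearing carbon to the hydrogen-bearing ring carbon, and O4-C6 joins the oxygen to the methyl-bearing ring carbon. C8-N7, drawn triple in the reactant, is drawn double in the product, and C9-C6 drops to a single bond. No bond breaks as drawn.

The product `C[C@:6]12[O:4][N:7]=[C:8](C#N)[C@H:9]1CCCC2=O` has a new five-membered ring fused to the old six-membered ring. Going round the new ring: O4, N7, C8, C9, C6, and back to O4. The two rings share C6 and C9. The cyano group stays on C8. The methyl group stays on C6, whose four neighbours are now the methyl carbon, O4, C9 and the carbonyl carbon. C9 keeps its hydrogen and its methylene neighbour. The carbonyl group stays in the six-membered ring, next to C6. Both C6 and C9 are drawn as stereocentres in the product.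

51 reactions that we have computed ourselves make up a card of this reaction's class: each, as drawn, a 1,3-dipolar cycloaddition of a nitrile oxide to an alkene, each with a path that joins its two ends; all of them pair a nitrile oxide with a cyclic enone, and vary in the group on the nitrile oxide's carbon and in the group on the double-bond carbon beside the carbonyl carbon of the cyclohexenone. The level is ωB97M-V/def2-TZVP//B3LYP-D3(BJ)/def2-SVP in the gas phase, the energies are electronic, and a barrier counts from the separated molecules. Eight of ten barriers of the card lie between 8.6 kcal/mol and 14.5 kcal/mol; the median is 12.2 kcal/mol. As an estimate for a member left out, the median of the others has a mean absolute error of 2.0 kcal/mol; for 57% of the members it lies within two kcal/mol. For this reaction the estimate, the median of the other members, is 12.2 kcal/mol. Calculated, the barrier is 12.1 kcal/mol. Among the card's barriers this one lies inside the span that holds eight of ten. At 0.1 kcal/mol too high, the estimate's miss is smaller than the card's mean error of 2.0 kcal/mol. At the saddle point, for C8-C9 eight of ten of the card's reactions have 2.12 Å to 2.28 Å, the card estimates 2.21 Å, and the calculation gives 2.19 Å; for O4-C6 eight of ten of the card's reactions have 2.20 Å to 2.56 Å, the card estimates 2.31 Å, and the calculation gives 2.49 Å. As judged by how far its bonds have changed, the saddle point is early.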